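Start with what the drawing shows. In `Brc1ccc([C:6]([S:1][CH2:2][CH:4]=[CH2:8])=[CH2:3])cc1` the sulfur S1 joins two arms. One is an allyl group, C2, C4 and C8, ending in a terminal methylene at C8. The other is a vinyl unit, C6 and C3, and C6 also carries the bromophenyl ring, with the bromine at the remote end of that ring. The product is `Brc1ccc([C:6](=[S:1])[CH2:3][CH2:8][CH:4]=[CH2:2])cc1`. To get there, C3-C8 forms and S1-C2 breaks. C6-S1 rises to a double bond, and so does C2-C4. C3-C6 drops to a single bond, and so does C4-C8. The six reacting atoms close into a ring of six at the saddle point, in the boat shape.

The forecaster reasoned that the long bonds to sulfur should ease the shift compared with the oxygen analogue. It reasoned that the aryl group on C6 would help the developing thiocarbonyl, and that the remote bromine would count for almost nothing. A boat should cost somewhat more than a chair, the forecaster argued. For the energy balance the forecaster thought that a thiocarbonyl would be a weak reward for giving up a carbon-carbon double bond, so it expected only a slight release of energy.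

Before any value, the convention: unless something else is named, an energy here is an electronic energy at ωB97M-V/def2-TZVP on geometries from B3LYP-D3(BJ)/def2-SVP in the gas phase, and a barrier is counted from the reactant at its lowest located minimum. For the climb to this boat saddle point the calculation finds a 31.8 kcal/mol barrier in electronic energy above the reactant at its lowest located minimum at ωB97M-V/def2-TZVP//B3LYP-D3(BJ)/def2-SVP in the gas phase. The blind forecast of 27.0 kcal/mol for the barrier in electronic energy above the reactant at its lowest located minimum at ωB97M-V/def2-TZVP//B3LYP-D3(BJ)/def2-SVP in the gas phase came out 4.8 kcal/mol too low. Between the two ends of the step lies a -2.4 kcal/mol reaction energy in electronic energy between the separate, relaxed molecules of the two sides at ωB97M-V/def2-TZVP//B3LYP-D3(BJ)/def2-SVP in the gas phase. On that balance, the blind forecast of -4.0 kcal/mol for the reaction energy in electronic energy between the separate, relaxed molecules of the two sides at ωB97M-V/def2-TZVP//B3LYP-D3(BJ)/def2-SVP in the gas phase came out 1.6 kcal/mol too low, which counts as a hit.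

The same saddle point can be quoted from another starting point, which leaves a 29.6 kcal/mol barrier in electronic energy above the minimum at the reactant end of the path at ωB97M-V/def2-TZVP//B3LYP-D3(BJ)/def2-SVP in the gas phase. The method is the other choice to look at: keeping the structures of the saddle point and of the minima on both sides as B3LYP-D3(BJ)/def2-SVP gave them, the barrier in electronic energy above the reactant at its lowest located minimum in the gas phase is 23.8 kcal/mol at B3LYP-D3(BJ)/def2-SVP, 23.0 kcal/mol at B3LYP-D3(BJ)/6-31G(d), 25.0 kcal/mol at B3LYP-D3(BJ)/def2-TZVP, 25.6 kcal/mol at PBE0-D3(BJ)/def2-SVP and 31.8 kcal/mol at ωB97M-V/def2-TZVP. Taking the alternatives one by one against the method of the geometry, in electronic energy in the gas phase, the change from B3LYP-D3(BJ)/def2-SVP to B3LYP-D3(BJ)/6-31G(d)//B3LYP-D3(BJ)/def2-SVP moves the barrier, counted from the reactant at its lowest located minimum, by 0.7 kcal/mol, which counts as about the same. With the triple-zeta basis, in electronic energy in the gas phase, the change from B3LYP-D3(BJ)/def2-SVP to B3LYP-D3(BJ)/def2-TZVP//B3LYP-D3(BJ)/def2-SVP raises the barrier, counted from the reactant at its lowest located minimum, by 1.2 kcal/mol. For the other hybrid functional, in electronic energy in the gas phase, the change from B3LYP-D3(BJ)/def2-SVP to PBE0-D3(BJ)/def2-SVP//B3LYP-D3(BJ)/def2-SVP raises the barrier, counted from the reactant at its lowest located minimum, by 1.8 kcal/mol.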